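`N[c:4]1[c:1](O)[cH:8][nH][c:2]1O`

One bond has to be made: C2-C8 forms, joining two ring carbons that both flank the ring nitrogen in `N[c:4]1[c:1](O)[cH:8][nH][c:2]1O`. No bond breaks. In the drawing, C2-C4 drops to a single bond, C1-C8 drops to a single bond, and C1-C4 rises to a double bond. The product `N[C:4]1=[C:1](O)[CH:8]2N[C:2]12O` therefore holds two small rings that share the new bond, where the reactant had a single five-membered ring.

What does the saddle point look like? The reacting atoms C2 and C8 form a ring of three atoms there with the bridging nitrogen. The amino group stays on C4 and the two hydroxyl groups stay on C1 and C2 throughout.

How was the path located? The saddle point and the minima on both sides were optimised at B3LYP-D3(BJ)/def2-SVP, and every other level named below is a single point on those structures. For what comes next, energies are given in electronic energy at B3LYP-D3(BJ)/def2-SVP in the gas phase, unless something else is named, and a barrier is counted from the minimum at the reactant end of the path.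

How high is the climb at the level of the geometries? The calculation gives an 86.8 kcal/mol barrier in electronic energy above the minimum at the reactant end of the path at B3LYP-D3(BJ)/def2-SVP in the gas phase. Where does the product end lie? The same calculation gives a 71.8 kcal/mol reaction energy in electronic energy between the minima at the two ends of the path at B3LYP-D3(BJ)/def2-SVP in the gas phase.

What happens to these two numbers when the energy is taken again at the level whose name differs only by the missing correction term? The calculation gives an 86.3 kcal/mol barrier in electronic energy above the minimum at the reactant end of the path at B3LYP/def2-SVP//B3LYP-D3(BJ)/def2-SVP in the gas phase. As for the shift, going from B3LYP-D3(BJ)/def2-SVP to B3LYP/def2-SVP//B3LYP-D3(BJ)/def2-SVP, in electronic energy in the gas phase, moves the barrier, counted from the minimum at the reactant end of the path, by 0.5 kcal/mol, which counts as about the same. For the product end the calculation gives a 71.0 kcal/mol reaction energy in electronic energy between the minima at the two ends of the path at B3LYP/def2-SVP//B3LYP-D3(BJ)/def2-SVP in the gas phase.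

What does the remaining level, which differs in both parts of its name, give? The calculation gives an 84.1 kcal/mol barrier in electronic energy above the minimum at the reactant end of the path at M06-2X/def2-TZVP//B3LYP-D3(BJ)/def2-SVP in the gas phase. For the product end it gives a 66.2 kcal/mol reaction energy in electronic energy between the minima at the two ends of the path at M06-2X/def2-TZVP//B3LYP-D3(BJ)/def2-SVP in the gas phase. How does that barrier stand against the one at the level of the geometries? In the calculation, going from B3LYP-D3(BJ)/def2-SVP to M06-2X/def2-TZVP//B3LYP-D3(BJ)/def2-SVP, in electronic energy in the gas phase, lowers the barrier, counted from the minimum at the reactant end of the path, by 2.8 kcal/mol.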